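The bonds to be made, and those that change their order, stand between the labelled atoms of `C[C:6](=[O:1])[C:2](C1CCCC1)=[C:3]=[O:4].C[C:5]#[CH:8]>>C[c:6]1[o:1][c:5](C)[cH:8][c:3](=[O:4])[c:2]1C1CCCC1`. As drawn, from left to right, this step is a [4+2] cycloaddition of an alpha-oxoketene with an alkyne to a 4H-pyran-4-one.

One reactant carries a ketone and a ketene on the same short carbon chain. Its ketone carbon C6 bears a methyl group and is double-bonded to O1. C6 is joined by a single bond to C2, and C2 bears a cyclopentyl group. C2 is double-bonded to C3, and C3 is double-bonded to O4, which completes the ketene end of the molecule. Four atoms in a row, O1, C6, C2 and C3, are the part of this molecule that takes up its partner. The other reactant is propyne: C5 bears a methyl group, C8 bears a hydrogen, and a triple bond joins these two carbons.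

Two bonds form, and both join the two molecules. O1-C5 forms between the ketone oxygen and the alkyne carbon that bears the methyl group. C3-C8 forms between the central ketene carbon and the alkyne carbon that bears the hydrogen. As drawn, nothing breaks outright, and the remaining changes are changes of bond order within each molecule. O1-C6 drops to a single bond. C2-C3 drops to a single bond. C6-C2 rises to a double bond. C5-C8, a triple bond in the alkyne, is a double bond in the product.

The product holds a new six-membered ring of O1, C5, C8, C3, C2 and C6, with oxygen as its one ring heteroatom. O1 now links C5 and C6, each with its methyl group, while C8 bears its hydrogen, C2 its cyclopentyl group, and C3 the exocyclic oxygen O4.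

Counted from the separated molecules; in this class two molecules meet at the saddle point; all at B3LYP-D3(BJ)/def2-SVP, geometries and harmonic frequencies too, as ideal gases at 298.15 K and 1 atm each. From electronic to Gibbs free energy a barrier adds three changes: zero-point energy, thermal enthalpy, and entropy times minus the temperature. A correction of +12.0 kcal/mol leads from 16.3 kcal/mol in electronic energy to 28.3 kcal/mol in free energy. The entropy term alone comes to +11.8 kcal/mol: at the saddle point two molecules move as one unit, and free motion has turned into vibration. 239 reactions of the class are counted: their median correction is +12.7 kcal/mol, and four of five run from +11.4 kcal/mol to +13.9 kcal/mol; here it lies inside that range. A margin of 1.3 kcal/mol around the electronic barrier plus 12.7 kcal/mol took in at least four in five of these reactions: keep it for a further reaction. Here: 16.3 kcal/mol plus 12.7 kcal/mol makes 29.0 kcal/mol, against 28.3 kcal/mol computed: 0.7 kcal/mol apart, inside the margin.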